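What sits on the reacting atoms of `C[Si:9](C)(c1ccc(Cl)cc1)[CH2:8][C:3]#[N:1]>>C[Si:9](C)(c1ccc(Cl)cc1)[N:1]=[C:3]=[CH2:8]`? Si9 carries two methyl groups and a benzene ring with chlorine opposite the silicon, and its fourth bond runs to the methylene carbon C8. C8 is joined to C3, the carbon of the cyano group, and C3 is triple-bonded to N1. On the right of the arrow the silicon sits on N1, and C8 is a methylene end. So Si9-N1 forms and Si9-C8 breaks. C8-C3 rises to a double bond, and C3-N1 is drawn as a double bond on that side.

The step drawn here, read from left to right, is a 1,3 shift of silicon from carbon to nitrogen in alpha-silyl nitriles.

What has to be known next? How high does the saddle point between these two minima lie, and how far does that number differ from level to level? The saddle point and the minima on both sides were optimised at B3LYP-D3(BJ)/def2-SVP, and every other level here is a single point on those geometries. Here the level is B3LYP-D3(BJ)/def2-SVP in the gas phase, energies are told in electronic energy and a barrier is measured from the reactant at its lowest located minimum, save where something else is named.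

What is the height at the level of the geometry? The calculation gives a barrier of 54.8 kcal/mol at B3LYP-D3(BJ)/def2-SVP in the gas phase, in electronic energy, above the reactant at its lowest located minimum. The two minima are separated by a 7.7 kcal/mol reaction energy at B3LYP-D3(BJ)/def2-SVP in the gas phase, in electronic energy, between the reactant and the product, each at its lowest located minimum.

What happens when only the basis set is exchanged? On those geometries the calculation yields a barrier of 54.0 kcal/mol at B3LYP-D3(BJ)/6-31G(d)//B3LYP-D3(BJ)/def2-SVP in the gas phase, in electronic energy, above the reactant at its lowest located minimum. For the two ends it yields a 9.9 kcal/mol reaction energy at B3LYP-D3(BJ)/6-31G(d)//B3LYP-D3(BJ)/def2-SVP in the gas phase, in electronic energy, between the reactant and the product, each at its lowest located minimum. From B3LYP-D3(BJ)/def2-SVP to B3LYP-D3(BJ)/6-31G(d)//B3LYP-D3(BJ)/def2-SVP the barrier, counted from the reactant at its lowest located minimum, moves by 0.8 kcal/mol: the two values count as about the same; both barriers are in electronic energy in the gas phase.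

And when the basis set of the geometry stays and the functional is exchanged? On the same geometries the calculation brings a barrier of 58.0 kcal/mol at ωB97X-D/def2-SVP//B3LYP-D3(BJ)/def2-SVP in the gas phase, in electronic energy, above the reactant at its lowest located minimum. The two ends stand apart by a 10.4 kcal/mol reaction energy at ωB97X-D/def2-SVP//B3LYP-D3(BJ)/def2-SVP in the gas phase, in electronic energy, between the reactant and the product, each at its lowest located minimum. From B3LYP-D3(BJ)/def2-SVP to ωB97X-D/def2-SVP//B3LYP-D3(BJ)/def2-SVP the barrier, counted from the reactant at its lowest located minimum, rises by 3.2 kcal/mol; both barriers are in electronic energy in the gas phase.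

Does a further basis set under that functional change the answer? Here the saddle point stands at a barrier of 57.4 kcal/mol at ωB97X-D/6-311+G(d,p)//B3LYP-D3(BJ)/def2-SVP in the gas phase, in electronic energy, above the reactant at its lowest located minimum. The ends are separated by an 11.5 kcal/mol reaction energy at ωB97X-D/6-311+G(d,p)//B3LYP-D3(BJ)/def2-SVP in the gas phase, in electronic energy, between the reactant and the product, each at its lowest located minimum. From B3LYP-D3(BJ)/def2-SVP to ωB97X-D/6-311+G(d,p)//B3LYP-D3(BJ)/def2-SVP the barrier, counted from the reactant at its lowest located minimum, rises by 2.6 kcal/mol; both barriers are in electronic energy in the gas phase.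

One more functional remains to be asked, on that same basis set. On those geometries it comes to a barrier of 54.4 kcal/mol at M06-2X/6-311+G(d,p)//B3LYP-D3(BJ)/def2-SVP in the gas phase, in electronic energy, above the reactant at its lowest located minimum. Between the ends it places a 10.7 kcal/mol reaction energy at M06-2X/6-311+G(d,p)//B3LYP-D3(BJ)/def2-SVP in the gas phase, in electronic energy, between the reactant and the product, each at its lowest located minimum. From B3LYP-D3(BJ)/def2-SVP to M06-2X/6-311+G(d,p)//B3LYP-D3(BJ)/def2-SVP the barrier, counted from the reactant at its lowest located minimum, moves by 0.4 kcal/mol: the two values count as about the same; both barriers are in electronic energy in the gas phase.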